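`CC[C:9](=[O:2])/[C:6](F)=[C:7](/C)[O:4][C:8](C)=O`

How does the acetyl group get from O4 to O2 in this molecule, and how high is the barrier on the way?

Start with the groups in the drawing, `CC[C:9](=[O:2])/[C:6](F)=[C:7](/C)[O:4][C:8](C)=O>>CC/[C:9]([O:2][C:8](C)=O)=[C:6](\F)[C:7](C)=[O:4]`. On the left, C9 carries an ethyl group and is double bonded to O2, so this end is a ketone. C9 is joined to C6, and C6 carries the fluorine atom. C6 is double bonded to C7. C7 carries a methyl group and O4, and O4 is joined to C8. C8 is the carbon of an acetyl group: it carries a methyl group of its own and a second oxygen, which has no label and keeps its double bond to C8 on both sides of the arrow.

Now trace the chain between the two oxygens: O2, C9, C6, C7, O4. Three carbons lie between them, and the drawing places C9 and O4 on the same side of the double bond between C6 and C7. The acetyl group stands at the O4 end of this chain, and O2 at the other end carries none.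

On the right of the arrow, the acetyl group stands on O2. So O2-C8 forms and O4-C8 breaks, and C8 changes partner. The double bonds shift along the chain to keep every atom's valence: O2-C9 drops to a single bond, C9-C6 rises to a double bond, C6-C7 drops to a single bond, and C7-O4 rises to a double bond.

The two ends of the chain thus trade roles. The ketone now stands at C7, beside the methyl group, and C9, with its ethyl group, now carries the acetyl group through O2. The fluorine atom stays on C6, and C6 stays in the middle of the chain, now double bonded to C9.

All six bond changes belong to this same step. What remains is the height of its saddle point.

No structure was relaxed in a solvent: each number there rests on single points at the gas-phase geometries and is set against the gas phase; energies are electronic, at B3LYP-D3(BJ)/def2-SVP, the barrier counted from the minimum at the reactant end of the path; 0.5 kcal/mol or less counts as about the same. For this shift of the acetyl group the calculation finds a barrier of 14.7 kcal/mol in the gas phase. Acetonitrile raises the barrier by 0.2 kcal/mol in the conductor-like model and lowers it by 0.2 kcal/mol in SMD: both count as about the same as in the gas phase. Toluene raises the barrier by 0.1 kcal/mol in the conductor-like model and lowers it by 0.3 kcal/mol in SMD: both count as about the same as in the gas phase. Between the two solvents in the conductor-like model the barrier differs by 0.1 kcal/mol, which counts as about the same. Charges are IAO charges. The labelled atoms are the oxygens O2 and O4, the acetyl carbon C8 and the chain carbons C6, C7 and C9: O2-C8 forms, O4-C8 breaks, O2-C9 and C6-C7 drop to single bonds, and C9-C6 and C7-O4 rise to double bonds. At the transition state the labelled atoms bear about as much charge, signs aside, as at the reactant end of the path. Of every 100 steps computed alike whose labelled atoms bear about as much charge, signs aside, at the transition state, acetonitrile in the conductor-like model lowers the barrier in 51, leaves it about the same in 33 and raises it in 16: this step is one of the 33 with about the same barrier; in SMD acetonitrile leaves this step's barrier about the same.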